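`C[S@:9](=[O:5])[C:1](C)(CC(F)(F)F)[CH3:4]`

The sulfur S9 carries a methyl group and the oxygen O5, and it is bonded to C1. Besides S9, C1 bears a methyl group, a methylene group that ends in a trifluoromethyl group, and C4, a carbon with three hydrogens, one of them named H4. Along the chain of atoms O5, S9, C1, C4 and H4, the oxygen and that hydrogen stand at opposite ends.

The reaction as drawn is `C[S@:9](=[O:5])[C:1](C)(CC(F)(F)F)[CH3:4]>>C[S:9][OH:5].C[C:1](CC(F)(F)F)=[CH2:4]`. The H4-C4 bond breaks, the C1-S9 bond breaks, and the H4-O5 bond forms. C4-C1 rises to a double bond, and S9-O5 drops to a single bond. The step drawn here, read from left to right, is a sulfoxide syn elimination.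

How high is the saddle point between these two ends? To begin, what follows is electronic energy at ωB97M-V/def2-TZVP on geometries from B3LYP-D3(BJ)/def2-SVP in the gas phase, with each barrier counted from the reactant at its lowest located minimum, wherever nothing else is named. On that footing the step has a barrier of 34.7 kcal/mol at ωB97M-V/def2-TZVP//B3LYP-D3(BJ)/def2-SVP in the gas phase, in electronic energy, above the reactant at its lowest located minimum.

Does that height stay the same when the vibrations enter the count? Zero-point energy comes in at this stage, and the step now carries a barrier of 31.0 kcal/mol at ωB97M-V/def2-TZVP//B3LYP-D3(BJ)/def2-SVP in the gas phase, in electronic energy with zero-point energy, above the reactant at its lowest located minimum. Enthalpy is the next kind, and here the calculation assigns a barrier of 30.9 kcal/mol at ωB97M-V/def2-TZVP//B3LYP-D3(BJ)/def2-SVP in the gas phase, in enthalpy, above the reactant at its lowest located minimum. Free energy brings a barrier of 30.6 kcal/mol at ωB97M-V/def2-TZVP//B3LYP-D3(BJ)/def2-SVP in the gas phase, in free energy (harmonic, 1 atm), above the reactant at its lowest located minimum.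

What becomes of the free energy when the soft vibrations are handled differently? The treatment of low modes after Grimme gives each vibration an entropy between that of a harmonic oscillator and that of a free rotor, closer to the rotor the softer the vibration, while zero-point energy and enthalpy stay harmonic. This treatment yields a barrier of 30.8 kcal/mol at ωB97M-V/def2-TZVP//B3LYP-D3(BJ)/def2-SVP in the gas phase, in free energy (low modes after Grimme, 1 atm), above the reactant at its lowest located minimum.

And the standard state? For the harmonic treatment, the change of standard state brings a barrier of 30.6 kcal/mol at ωB97M-V/def2-TZVP//B3LYP-D3(BJ)/def2-SVP in the gas phase, in free energy (harmonic, 1 M), above the reactant at its lowest located minimum. For the low modes after Grimme, it brings a barrier of 30.8 kcal/mol at ωB97M-V/def2-TZVP//B3LYP-D3(BJ)/def2-SVP in the gas phase, in free energy (low modes after Grimme, 1 M), above the reactant at its lowest located minimum.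

From where is the height counted? The reactant is a single molecule, so there is no complex of two partners to start from. The path does have a minimum of its own at the reactant end, and from that minimum the step shows a barrier of 33.5 kcal/mol at ωB97M-V/def2-TZVP//B3LYP-D3(BJ)/def2-SVP in the gas phase, in electronic energy, above the minimum at the reactant end of the path.

Where does the step lead? The path has a 2.5 kcal/mol reaction energy at B3LYP-D3(BJ)/def2-SVP in the gas phase, in electronic energy, between the minima at the two ends of the path. It also has a 10.3 kcal/mol reaction energy at ωB97M-V/def2-TZVP//B3LYP-D3(BJ)/def2-SVP in the gas phase, in electronic energy, between the minima at the two ends of the path.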